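`C=[CH2:8].C[N:4](C)[C:9](=O)O>>C=[CH:8][N:4](C)C.O=[CH:9]O`

Ethene meets a carbamic acid whose nitrogen bears two methyl groups and the carboxyl carbon. The products are an enamine and formic acid. Two bonds form, C9-H8 and N4-C8, and two bonds break, C8-H8 and N4-C9; the reacting atoms make a ring of four at the transition state. Which bond has come furthest at the transition state: the new bond between the amine nitrogen and the vinyl carbon, or another of the ring?

In the computed path each end of the path is one complex in which the molecules lie side by side.

Bond by bond, the Wiberg order (IAO basis, at B3LYP-D3(BJ)/def2-SVP) at the reactant end of the path, then at the transition state, then at the product end: C9-H8 0.00, 0.23, 0.89; N4-C8 0.00, 0.84, 1.16; C8-H8 0.95, 0.57, 0.00; N4-C9 1.19, 0.75, 0.02.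

For the link between the dimethylamino nitrogen and the carbon of ethene, and for the link between the carboxyl carbon and the hydrogen that leaves ethene, the calculation finds that of the bonds that form or break, N4-C8, which forms, has come furthest at the transition state, 73% of its change in bond order, and C9-H8, which forms, least, 26%.

A synchronicity of 1 would mean that the bonds that form or break (C9-H8, N4-C8, C8-H8 and N4-C9) have all gone through the same share of their change in bond order at the transition state; it is 0.78.

Again reactant end, transition state, product end of the path: the named atoms' IAO charges, at B3LYP-D3(BJ)/def2-SVP, in e: H8 0.15, -0.01, 0.12; C8 -0.27, -0.08, -0.03; N4 -0.18, 0.00, -0.16; C9 0.56, 0.49, 0.41.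

N4 is the nitrogen with two methyl groups, and H8 is the vinyl hydrogen that becomes the formyl hydrogen of formic acid: at the transition state N4 is more positive than at the reactant end of the path, by 0.18 e, and than at the product end, by 0.16 e; at the transition state H8 is more negative than at the reactant end of the path, by 0.16 e, and than at the product end, by 0.13 e.

C8 is the carbon of ethene that exchanges its hydrogen for the amino group, and the largest shift toward positive charge among the named atoms on the way to the transition state is C8's: 0.19 e.

Added up over the changing bonds that end at one atom, the Wiberg orders at the reactant end of the path, at the transition state and at the product end come to: N4 (N4-C8 and N4-C9): 1.19, 1.59, 1.18, highest at the transition state; H8 (C9-H8 and C8-H8): 0.95, 0.80, 0.89, at the transition state neither lowest nor highest by as much as 0.10; C8 (N4-C8 and C8-H8): 0.95, 1.41, 1.16, highest at the transition state.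

Of every 100 labelled nitrogen and oxygen atoms, in the steps computed for this set as this one was, that have two or more changing bonds and are more positive at the transition state than at either end of the path, the sum of these bonds' orders is highest at the transition state, by 0.10 or more against both ends, in 97, neither highest nor lowest by that much in 2, and lowest in 1; N4 is one of the 97 with the highest sum at the transition state.

For this exchange across the ring of four atoms the calculation gives a barrier in electronic energy above the separated molecules at ωB97M-V/def2-TZVP//B3LYP-D3(BJ)/def2-SVP in the gas phase that comes to 86.5 kcal/mol.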